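The forecaster thought at once of the two charges in the drawn reaction, `C1(CC(CC2=C1[C@H](C=C(N2)[C@]([O-:8])([NH+:5]1CCCC1)OCC(F)(F)F)c1ccc(OC)cc1)(C)C)=O.c1ccc[c:1](=[O:3])[nH:4]1>>C1C[N:5]([C@](OCC(F)(F)F)(C2NC3CC(CC(=O)C=3[C@@H](c3ccc(cc3)OC)C=2)(C)C)[OH:8])CC1.c1[n:4][c:1](ccc1)[OH:3]`. In kind, the step is a proton relay through 2-pyridone which converts a zwitterionic tetrahedral adduct into the neutral one. In the substrate, O8 bears a negative charge and N5 bears a positive charge together with H5, and both atoms stand on one carbon. That carbon also bears a trifluoroethoxy group, and N5 is the nitrogen of a five-membered ring. In the pyridone, N4 bears H4 and C1 bears the carbonyl oxygen O3. As drawn, O8-H4 and H5-O3 form, N5-H5 and N4-H4 break, and O3-C1 turns into a single bond.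

The forecaster reasoned that an alkoxide beside an ammonium centre was an inherently unstable arrangement. The forecaster argued that neutralising both charges should hold the barrier down, even with the shuttle ending as the less favoured hydroxypyridine tautomer. The forecaster expected zero-point effects on the two moving protons to trim the barrier further. The forecaster reasoned that O8 was the strongest base present and that N4-H4 was a good acid. H4 should then lie slightly beyond the midpoint between N4 and O8, with O8-H4 shorter than the stretched N4-H4. The forecaster pictured a transition state with a nearly formed hydroxyl group at O8. The forecaster guessed a value for the barrier and a length for each of these two bonds.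

Behind both energies and geometries stands OrbMol v2 (a neural network potential). On the energies, the scale is gas-phase free energy (1 atm, 298 K, low modes after Grimme), from the minimum at the start of the path, except where stated; at the reactant end the molecules lie together as one complex. The step comes with a reaction energy of 0.3 kcal/mol from one end of the path to the other, the products lying together as one complex. The saddle point of this step carries a barrier that comes to 1.8 kcal/mol. The blind guess of 3.0 kcal/mol for the barrier was 1.2 kcal/mol too high. The path was followed from a single starting conformer.

The geometries come next. The bond orders are of Wiberg's kind, by GFN2-xTB. The reactants show N5-H5 of length 1.04 Å in the path's first minimum and N4-H4 measuring 1.05 Å at the reactant end. The products show an H5-O3 distance of 1.01 Å at the end of the path and O8-H4 measuring 0.99 Å at the end of the path. Between these pictures stands the saddle point. Around H5, it has an N5-H5 distance of 1.09 Å in the transition structure and H5-O3 measuring 1.49 Å at the transition state. The same two bonds appear with a bond order of 0.71 for N5-H5 and a bond order of 0.19 for H5-O3. The carbon-oxygen bond of the pyridone shows a bond order of 1.38 for O3-C1. Around H4, the saddle point has a bond order of 0.51 for O8-H4 and a bond order of 0.36 for N4-H4. In length, the oxygen side of H4 shows an O8-H4 length of 1.15 Å at the saddle. The forecast of 1.17 Å for O8-H4 was 0.02 Å too long. On the nitrogen side of the same hydrogen stands N4-H4 measuring 1.35 Å at the saddle point. The guess of 1.32 Å for N4-H4 lay 0.03 Å too short. The potential imitates ωB97M-V/def2-TZVPD. To match DFT on similar steps, the energy of the saddle point was lowered by three tenths of a kcal/mol.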